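Start with the groups you can read off `COc1ccc(/[CH:5]=[CH:6]/[CH2:7][S:8][C:2]#[N:4])cc1>>COc1ccc([C@H:5]([CH:6]=[CH2:7])[N:4]=[C:2]=[S:8])cc1`. On the left, C5 carries an aryl ring with a methoxy group para to the chain, and C5 is joined by a double bond to C6, with the two carbons trans across C6-C5. Next along the chain stands C7, a methylene carbon, bonded to C6 and to S8. S8 holds C2, and C2 is triple-bonded to N4, so a thiocyanate group hangs by its sulfur on the methylene end of the chain.

What do you see on the right of the arrow? C5 now carries four different groups: the aryl ring, a hydrogen, a vinyl group made of C6 and C7, and N4. That makes C5 a stereocentre, and the reactant has none. N4 is doubly bonded to C2, and C2 is doubly bonded to S8, so the product is an isothiocyanate with its nitrogen on the benzylic carbon.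

Which bonds must change? Walk along the chain from C5 and you pass C6, C7, S8 and C2 on your way to N4, six atoms in all. The two ends of that chain get joined: N4-C5 forms. The sulfur parts from the methylene carbon: S8-C7 breaks. The rest is a shift of double bonds along the chain. C7-C6 rises to a double bond, and C6-C5 drops to a single bond. C2-S8 rises to a double bond, and N4-C2 drops from a triple to a double bond.

And the aryl ring? It stays on C5 and takes no part in these bond changes. At the saddle point of this step, the reacting atoms form a ring of six atoms.

How high is that saddle point? Each number in a solvent rests on single points at the gas-phase geometries, in electronic energy at B3LYP-D3(BJ)/def2-SVP, and is set against the gas phase; the barrier is counted from the minimum at the reactant end of the path; up to 0.5 kcal/mol counts as about the same. The calculation finds a barrier of 16.7 kcal/mol in the gas phase. For acetonitrile, the conductor-like model lowers the barrier by 0.8 kcal/mol; SMD lowers it by 1.6 kcal/mol. For toluene, the conductor-like model lowers the barrier by 0.4 kcal/mol; SMD lowers it by 1.0 kcal/mol: the first counts as about the same as in the gas phase. Acetonitrile and toluene leave the barrier about where the other does, 0.4 kcal/mol apart, both in the conductor-like model. Charges are IAO charges. As drawn, the labelled atoms are the six of the chain, N4, C2, S8, C7, C6 and C5, and at them N4-C5 forms, S8-C7 breaks, C2-S8 rises to a double bond, C7-C6 rises to a double bond, C6-C5 drops to a single bond and N4-C2 drops from a triple to a double bond. Signs aside, the labelled atoms bear 0.25 e less charge at the transition state than at the reactant end of the path. Of every 100 steps computed alike whose labelled atoms bear over 0.10 e less charge, signs aside, at the transition state, acetonitrile in the conductor-like model lowers the barrier in 31, leaves it about the same in 35 and raises it in 34: this step is one of the 31 with the lower barrier; in SMD acetonitrile lowers this step's barrier. This step's gas-phase barrier is better taken from ωB97M-V/def2-TZVP, which on the same geometries gives 25.1 kcal/mol.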